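In `N#C[C:8]1([C:6](=[O:1])[N-:9][Br:2])CCC1>>N#C[C:8]1([N:9]=[C:6]=[O:1])CCC1.[Br-:2]`, C8-N9 has to form while C8-C6 and N9-Br2 have to break. As drawn, from left to right, this step is a Hofmann rearrangement of an N-haloamide anion to an isocyanate and a halide ion. The reactant contains a four-membered carbon ring, and the remaining three ring members besides the substituted carbon are methylene groups. The substituted ring carbon, C8, carries the cyano group and the carbonyl carbon C6. C6 is bonded to O1 and to N9, and N9 bears Br2 and the formal negative charge. C8 therefore has to exchange its partner C6 for the neighbouring N9, and Br2 leaves as the bromide ion. C6-N9 rises to a double bond in the product. The ring and the cyano group appear unchanged there, with the new nitrogen substituent on the same carbon that held the carbonyl group.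

Three bonds have to change, then, and two of them share N9. Does a single saddle point connect the two ends, or does an intermediate lie between them? What distances does the reacting core take up on the way?

The calculation locates a saddle point with a single imaginary frequency of 469i cm-1 and C8-N9 at 2.15 Å and C8-C6 at 1.89 Å and N9-Br2 at 2.55 Å at the transition state. The two breaking bonds start from a C8-C6 distance of 1.56 Å at the reactant end of the path and an N9-Br2 distance of 1.94 Å. The forming bond ends with a C8-N9 distance of 1.43 Å at the product end of the path.

The bond orders are of Wiberg's kind, in the IAO basis and the charges are IAO charges, at B3LYP-D3(BJ)/ma-def2-SVP (with p functions on hydrogen). How far has each bond come at the saddle point? C8-N9 stands at 24% of its change in bond order at the transition state, while C8-C6 stands at 53% of its change in bond order and N9-Br2 stands at 65% of its change in bond order. The three forming and breaking bonds have made 47% of their change in bond order on average, and the saddle point is central. Along the path C8-C6 changes before C8-N9, and along the path N9-Br2 changes before C8-N9. Along the path the bonds change in one stage. The atoms around C6 at this point show a bond order of 1.79 for C6-N9 at the transition state and a bond order of 1.67 for C6-O1.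

Where does the negative charge go on the way to the saddle point? Br2 carries a charge of -0.07 e on Br2 at the reactant end of the path and then a charge of -0.67 e on Br2 at the transition state. N9 shows a charge of -0.57 e on N9 at the reactant end of the path and then a charge of -0.36 e on N9 at the transition state.

How high is the climb to this structure? The setting, unless another is named: electronic energy, B3LYP-D3(BJ)/def2-TZVP//B3LYP-D3(BJ)/ma-def2-SVP (with p functions on hydrogen), a conductor-like polarizable continuum model of water, with a barrier measured from the minimum at the reactant end of the path; the geometries were optimised in that medium too. In the calculation, level after level on the same structures (the saddle point and the minima on both sides, from B3LYP-D3(BJ)/ma-def2-SVP (with p functions on hydrogen)), the barrier in electronic energy above the minimum at the reactant end of the path in a conductor-like polarizable continuum model of water reads 20.3 kcal/mol at B3LYP-D3(BJ)/ma-def2-SVP (with p functions on hydrogen), 24.9 kcal/mol at M06-2X/def2-TZVP, 22.8 kcal/mol at PBE0-D3(BJ)/def2-TZVP, 25.9 kcal/mol at ωB97M-V/def2-TZVP and 18.6 kcal/mol at B3LYP-D3(BJ)/def2-TZVP.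

Where does the step end? The path closes with a -35.2 kcal/mol reaction energy at B3LYP-D3(BJ)/def2-TZVP//B3LYP-D3(BJ)/ma-def2-SVP (with p functions on hydrogen) in a conductor-like polarizable continuum model of water, in electronic energy, between the minima at the two ends of the path.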